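Which bonds have to be made and broken in `FC(F)(F)O[C@H:4]1[CH2:6][C@H:1]2[CH:10]=[CH:5][C@@H:7]1[CH:2]=[CH:9]2>>FC(F)(F)O[CH:4]=[CH2:6].[cH:1]1[cH:10][cH:5][cH:7][cH:2][cH:9]1`, and what do the reacting atoms carry?

As drawn, from left to right, this step is a retro-Diels-Alder loss of an alkene from a bicyclooctadiene to an arene.

C1-C6 and C7-C4 are the two bonds that break. C4-C6, drawn single in the reactant, rises to a double bond. The reactant has two bridgehead carbons, C1 and C7, joined by three two-carbon bridges: C10-C5 and C2-C9, each drawn double, and C4-C6, drawn single. Each bridgehead carries one hydrogen. C6 is a methylene carbon, and C4 carries one hydrogen and the oxygen of the trifluoromethoxy group. In the alkene product, C6 is the methylene end and C4 is the carbon bearing that oxygen. The atoms C1, C10, C5, C7, C2 and C9 make up the six-membered ring of the reactant that holds both drawn double bonds, and they end as the ring of benzene. In that ring, C1-C10, C1-C9, C5-C7 and C7-C2, drawn single in the reactant, gain double-bond character, while C10-C5 and C2-C9 become ring bonds of benzene.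

The structures are the gas-phase ones throughout, and a solvent model is laid on them in single-point calculations; barriers are told in electronic energy, at B3LYP-D3(BJ)/def2-SVP; barriers are heights above the reactant at its lowest located minimum. This step has a barrier of 32.8 kcal/mol in the gas phase and one of 32.7 kcal/mol in a conductor-like polarizable continuum model of acetonitrile, a shift of -0.1 kcal/mol with the change of medium. In the class as counted, 158 steps, the barrier shifts by a median of -0.7 kcal/mol, in eight of ten steps by -1.2 kcal/mol to -0.1 kcal/mol; this step, itself counted, lies at the upper edge of that span. Where a further step of this class comes in, its barrier in the gas phase less 0.7 kcal/mol stands for the one in the conductor-like model of acetonitrile; the margin on that is 0.6 kcal/mol (so far does the span reach from its median); what the margin covers is the shift's spread among the counted steps, not a model's error; more than half of the median shift is margin here (0.6 kcal/mol of 0.7 kcal/mol): the direction carries to a further step, the size much less so. Taking this step as the case, 32.8 kcal/mol less 0.7 kcal/mol is 32.1 kcal/mol; computed in the conductor-like model of acetonitrile, the barrier is 32.7 kcal/mol, so that 0.6 kcal/mol lies between the two, inside the margin; with nothing taken off the gap would be 0.1 kcal/mol: on this step the rule does worse than leaving the barrier as it is. On the same geometries the more reliable ωB97M-V/def2-TZVP gives this step a gas-phase barrier of 39.9 kcal/mol.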